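`COC(OC)/[C:4](=[N:1]\C)[O:7][c:5]1ccccc1>>COC(OC)[C:4]([N:1](C)[c:5]1ccccc1)=[O:7]`

`C/[N:1]=[C:4](\c1ccc(C#N)cc1)[O:7][c:5]1ccccc1>>C[N:1]([C:4](c1ccc(C#N)cc1)=[O:7])[c:5]1ccccc1`

One class holds both reactions shown: taken from left to right as drawn, either one is a Chapman rearrangement.

Same labelled core in both reactions: N1 carries a methyl group, C4 is bonded to N1 and O7, and C5 is a carbon of a plain phenyl ring. On each left-hand side stands an imidate: C4 is joined to N1 by a double bond and to O7 by a single bond, and the phenyl ring is attached to O7 through C5. On each right-hand side stands an amide, with the phenyl ring attached through C5 to N1, next to the methyl group. The right-hand side has a bond that the left-hand side lacks: C5-N1 forms. C5-O7 breaks, leaving O7 without the ring. O7-C4 rises to a double bond and C4-N1 drops to a single bond.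

The one group that is changed sits on C4. In the dimethoxymethyl member it is a carbon bearing two methoxy groups and one hydrogen; in the 4-cyanophenyl member it is a benzene ring whose para carbon bears a cyano group. On both sides of each reaction the group's attachment carbon is bonded directly to C4, an atom whose bonds change. The two methoxy groups stand one carbon further off, and the cyano group stands at the para position of the ring, further off again.

Only the medium changes; the reaction energies stay electronic and at B3LYP-D3(BJ)/def2-SVP; the structures of reactants and products were optimised once, in the gas phase, and both media use them; two reaction energies within 1.0 kcal/mol of each other are too close to call; otherwise the more negative one is named as the lower; for both members the reaction energy is taken between the reactant and the product, each at its lowest located minimum, right-hand side less left-hand side.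

The reaction energies in the gas phase are -21.5 kcal/mol (the dimethoxymethyl member) and -22.6 kcal/mol (the 4-cyanophenyl member); the 4-cyanophenyl member's reaction energy is the lower of the two, by 1.1 kcal/mol.

In a conductor-like polarizable continuum model of acetonitrile, -23.1 kcal/mol is computed as the reaction energy of the dimethoxymethyl member, -23.4 kcal/mol as that of the 4-cyanophenyl member; neither is named as the lower, since 0.3 kcal/mol is too close to call.

Subtracting the dimethoxymethyl member's reaction energy from the 4-cyanophenyl member's gives the energy of a formal exchange: the 4-cyanophenyl member's reaction forwards, the dimethoxymethyl member's backwards.

Between the gas phase and the conductor-like model of acetonitrile the shifts in reaction energy are -1.6 kcal/mol for the dimethoxymethyl member, -0.8 kcal/mol for the 4-cyanophenyl member; the difference between the two changes by 0.8 kcal/mol, from -1.1 kcal/mol to -0.3 kcal/mol.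

For 178 pairs from 132 reactions of the class, a reaction energy shifts by 1.3 kcal/mol in the median, a difference by 0.3 kcal/mol (sizes only); eight in ten differences change by 0.9 kcal/mol at most; for the 67 pairs that can be ranked in the gas phase, the ranking in the conductor-like model of acetonitrile is the same in 47, reversed in 1 and too close to call in 19; that count includes this pair.

If the pair is a new one of this class, carry the difference in the gas phase over unchanged; eight times out of ten the difference in the conductor-like model of acetonitrile lies within 0.9 kcal/mol of that; the lower member stays the lower in 47 of 67 pairs that can be ranked; for a single reaction energy the median shift is 1.3 kcal/mol, two times the difference's 0.3 kcal/mol or more; agreement between the two settings is counted; the accuracy of the continuum model is a separate matter.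

This pair's own difference changes by 0.8 kcal/mol between the two settings, within the rule's 0.9 kcal/mol; and a ranking is possible in the gas phase (the 4-cyanophenyl member lower) but not in the conductor-like model of acetonitrile.

How often such an estimate holds was counted on some computed cases of the class; for further cases it may hold less often.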